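`C[C:4](=O)[N:9](O)[C:7](C)=[CH2:8]`

Both starting materials carry an acetyl group on N9, with C4 as its carbonyl carbon. The same nitrogen holds C7, which bears a methyl and is double-bonded to the methylene C8. The one difference is the third group on N9: a hydroxyl in the hydroxy member `[CH2:8]=[C:7](C)[N:9](O)[C:4](C)=O`, a methyl in the methyl member `[CH2:8]=[C:7](C)[N:9](C)[C:4](C)=O`. That group stands on a reacting atom, one that gives up a bond in this step. C4 moves from N9 to C8: C4-C8 forms, N9-C4 breaks, N9-C7 rises to a double bond and C7-C8 drops to a single bond. The reacting atoms form a ring of four atoms at the transition state.

The forecaster reasoned that C8 must be nucleophilic enough to capture C4 and that this comes from donation of the N9 lone pair through C7. A methyl on N9 would support that donation, while a hydroxyl would pull density off the lone pair. The forecaster expected the methyl-bearing nitrogen to help expel the acyl group more readily. The hydroxyl hydrogen might also reach the carbonyl oxygen in the reactant, and that contact would be lost on the way up, which should add to the barrier of the hydroxy member. The forecaster concluded that the methyl member would have the lower barrier and guessed a figure for the gap.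

Unless something else is named, an energy here is an electronic energy at ωB97M-V/def2-TZVP on geometries from B3LYP-D3(BJ)/def2-SVP in the gas phase, and a barrier is counted from the minimum at the reactant end of the path. The blind forecast that the methyl member would have the lower barrier does not hold: the barrier in electronic energy above the minimum at the reactant end of the path at ωB97M-V/def2-TZVP//B3LYP-D3(BJ)/def2-SVP in the gas phase for the hydroxy member, 61.2 kcal/mol, is lower than that for the methyl member, 72.4 kcal/mol. Now the size of the gap: the blind forecast of 3.0 kcal/mol for the gap by which the methyl member would lie below the other, both barriers taken in electronic energy above the minimum at the reactant end of the path at ωB97M-V/def2-TZVP//B3LYP-D3(BJ)/def2-SVP in the gas phase, came out 14.2 kcal/mol too large. Going from the methyl member to the hydroxy member, the barrier in electronic energy above the minimum at the reactant end of the path at ωB97M-V/def2-TZVP//B3LYP-D3(BJ)/def2-SVP in the gas phase of the hydroxy member lies 11.2 kcal/mol below that of the methyl member.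

Now the transition states. By bond order is meant the Wiberg bond order in the IAO basis, by charge the IAO charge, at B3LYP-D3(BJ)/def2-SVP. The changed group sits on N9, and the bond on N9 to ask about is the one to C4. For this bond, the share of its change in bond order that C4-N9 has made at the transition state of the methyl member, 74%, and the share of its change in bond order that N9-C4 has made at the transition state of the hydroxy member, 77%, are about the same. The next bond to ask about is C4-C8, the new bond. The share of its change in bond order that C8-C4 has made at the transition state of the methyl member, 29%, is larger than the share of its change in bond order that C4-C8 has made at the transition state of the hydroxy member, 23%. Within the hydroxy member, at the transition state of the hydroxy member, C4-C8 is less advanced than N9-C4. For its partner, C4-N9 is further along than C8-C4 at the transition state of the methyl member. Along the path, the transition state is central in both members.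

Now the charges on the reacting atoms, beginning with the atom that carries the changed group. The charge on N9 at the transition state of the hydroxy member, -0.23 e, is more positive than that at the transition state of the methyl member, -0.38 e. At the acyl carbon, the charge on C4 at the transition state of the methyl member, 0.43 e, and that at the transition state of the hydroxy member, 0.43 e, are about the same. At the methylene end, the charge on C8 at the transition state of the methyl member, -0.39 e, and that at the transition state of the hydroxy member, -0.40 e, are about the same.

As for where the step ends, the reaction energy in electronic energy between the minima at the two ends of the path at ωB97M-V/def2-TZVP//B3LYP-D3(BJ)/def2-SVP in the gas phase for the hydroxy member, -6.8 kcal/mol, is lower than that for the methyl member, 5.5 kcal/mol.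

A second look at the barriers comes from the method that made the geometries. The hydroxy member shows a barrier of 60.4 kcal/mol in electronic energy above the minimum at the reactant end of the path at B3LYP-D3(BJ)/def2-SVP in the gas phase for the hydroxy member. The methyl member shows a barrier of 71.9 kcal/mol in electronic energy above the minimum at the reactant end of the path at B3LYP-D3(BJ)/def2-SVP in the gas phase for the methyl member.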